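`[CH2:3]=[N+:2]=[N-:6].COC(=O)[C:9](OC(C)=O)=[CH2:8]>>COC(=O)[C@:9]1(OC(C)=O)[N:6]=[N:2][CH2:3][CH2:8]1`

`[CH2:3]=[N+:2]=[N-:6].CC[C:9](C(=O)OC)=[CH2:8]>>CC[C@:9]1(C(=O)OC)[N:6]=[N:2][CH2:3][CH2:8]1`

The pair shown is made of two reactions of a single class: each time, from left to right as drawn, a 1,3-dipolar cycloaddition of a diazo compound to an alkene.

Both the acetoxy member and the ethyl member start from the same diazo compound, a chain of C3, N2 and N6 with a positive formal charge on N2 and a negative one on N6, and from an alkene whose double bond joins a methylene carbon, C8, to C9, which bears the methyl ester group. On the right-hand side of each reaction stands one neutral molecule, with a ring of five atoms running C9, N6, N2, C3, C8 and back to C9. The ring closes through two bonds that the left-hand side lacks: C3-C8 forms between the carbon of the diazo compound and the methylene carbon, and N6-C9 forms between the terminal nitrogen and the substituted alkene carbon. C3-N2 drops to a single bond, and so does C8-C9; the formal charges on N2 and N6 are gone. The one group changed between the members is the other substituent on C9: an acetoxy group, bound through its oxygen, in the acetoxy member, and an ethyl group, bound through its methylene carbon, in the ethyl member. On both sides of each reaction this group sits directly on C9, an atom whose bonds change.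

Both reaction energies are defined alike: the difference between the separate, relaxed molecules of the two sides, with the left-hand side subtracted; two reaction energies within 1.0 kcal/mol of each other are too close to call; otherwise the more negative one is named as the lower; reactants and products keep the structures optimised at B3LYP-D3(BJ)/def2-SVP, where their harmonic frequencies are computed as well; what is compared throughout is the reaction energy at B3LYP-D3(BJ)/def2-SVP in the gas phase; zero-point correction means adding, for each molecule, the energy that its harmonic vibrations keep at absolute zero.

The acetoxy member's reaction energy in electronic energy amounts to -33.7 kcal/mol, the ethyl member's to -32.3 kcal/mol: a difference of 1.4 kcal/mol, and the acetoxy member lies lower.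

The reaction energies in the zero-point-corrected energy are -28.4 kcal/mol (the acetoxy member) and -27.0 kcal/mol (the ethyl member); the two differ by 1.4 kcal/mol, with the acetoxy member the lower.

On paper, the ethyl member's reaction forwards and the acetoxy member's backwards add up to an exchange, whose energy is the ethyl member's reaction energy less the acetoxy member's.

On going from electronic energy to the zero-point-corrected energy the reaction energy of the acetoxy member shifts by +5.3 kcal/mol, the one of the ethyl member by +5.3 kcal/mol; the difference is +1.4 kcal/mol both times: unchanged to the tenth.

Within the class (134 counted pairs from 154 reactions), one reaction energy shifts by 5.4 kcal/mol and a pair's difference by 0.2 kcal/mol (median sizes); in eight pairs out of ten the difference changes by 0.4 kcal/mol at most; a lower member is named in electronic energy in 94 pairs; in the zero-point-corrected energy that member stays lower in 89, gives way in none, and the call is too close in 5; this pair was itself counted for the class.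

On a further pair from this class, the difference in electronic energy serves as the estimate in the zero-point-corrected energy, to within 0.4 kcal/mol eight times out of ten; the ranking is kept in 89 of 94 ranked pairs; one reaction energy alone shifts by 5.4 kcal/mol in the median, at least double the 0.2 kcal/mol of a difference; agreement between the two settings is counted; the accuracy of the harmonic treatment is a separate matter.

In this pair the difference is the same to the tenth at both settings, within the rule's 0.4 kcal/mol; the acetoxy member stays the lower member, in electronic energy and in the zero-point-corrected energy.

How often such an estimate holds was counted on some computed cases of the class; for further cases it may hold less often.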